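In `[H]/N=[C:5](/[CH:1]=O)[C:7](O)=[O:2]` the carbon C5 carries three things: the imine nitrogen, the formyl carbon C1 and the carboxyl carbon C7. C7 in turn bears a hydroxyl group and the carbonyl oxygen O2. The formyl group and O2 are thus held on neighbouring carbons.

Which bonds must change to reach `N=[C:5]=[C:7](O)[O:2][CH:1]=O`? In the product the formyl carbon is attached to O2. The bond C1-O2 forms and the bond C5-C1 breaks. As drawn, C7-C5 rises to a double bond and C7-O2 drops to a single bond. The formyl group has moved from carbon to oxygen, and C5 is left with two double bonds, one to nitrogen and one to C7.

What shape does the saddle point take? The reacting atoms C1, C5, C7 and O2 form a ring of four atoms there.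

How high is the barrier of this migration, and how does the number depend on the level that is named with it? The convention comes before any energy: the level is B3LYP-D3(BJ)/def2-SVP in the gas phase and the energies are given in electronic energy, unless something else is named; a barrier is counted from the minimum at the reactant end of the path. The saddle point and the minima on both sides were optimised at that level, and every other level is a single point on those geometries.

What does leaving out the dispersion term in the name of the level do to the number? In the calculation, going from B3LYP-D3(BJ)/def2-SVP to B3LYP/def2-SVP//B3LYP-D3(BJ)/def2-SVP, in electronic energy in the gas phase, moves the barrier, counted from the minimum at the reactant end of the path, by 0.3 kcal/mol, which counts as about the same.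

And what of the level with the other name and the other basis set? Here going from B3LYP-D3(BJ)/def2-SVP to M06-2X/def2-TZVP//B3LYP-D3(BJ)/def2-SVP, in electronic energy in the gas phase, raises the barrier, counted from the minimum at the reactant end of the path, by 2.3 kcal/mol.

Which barriers stand behind these two shifts? Computed in that order of levels, with the saddle point and the minima on both sides kept as optimised at B3LYP-D3(BJ)/def2-SVP, the barrier in electronic energy above the minimum at the reactant end of the path in the gas phase comes to 62.4 kcal/mol at B3LYP-D3(BJ)/def2-SVP, 62.1 kcal/mol at B3LYP/def2-SVP and 64.7 kcal/mol at M06-2X/def2-TZVP.

What does the step cost between its two ends? At the geometry's own level the computation yields a reaction energy in electronic energy between the minima at the two ends of the path at B3LYP-D3(BJ)/def2-SVP in the gas phase that comes to 34.5 kcal/mol. The second level has a reaction energy in electronic energy between the minima at the two ends of the path at B3LYP/def2-SVP//B3LYP-D3(BJ)/def2-SVP in the gas phase that comes to 33.6 kcal/mol. For the third level the result is a reaction energy in electronic energy between the minima at the two ends of the path at M06-2X/def2-TZVP//B3LYP-D3(BJ)/def2-SVP in the gas phase that comes to 31.6 kcal/mol.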